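The step is drawn as `CC[N:5]=[N+:6]=[N-:7].C[C:4]#[C:9]c1ccoc1>>CC[n:5]1[n:6][n:7][c:9](-c2ccoc2)[c:4]1C`. On the left, an ethyl group sits on N5, one end of the azide chain; N6 stands in the middle with a formal positive charge, and N7 at the other end carries a formal negative charge and no substituent. In the alkyne, C4 bears a methyl group and C9 bears a furan ring, attached through a ring carbon that is not next to the oxygen. On the right, N5 is bonded to C4 and N7 to C9, so a ring of five atoms closes: N5, N6, N7, C9 and C4. The ethyl group stays on N5, the methyl group on C4 and the furan ring on C9. Two bonds form, N5-C4 and N7-C9.

As drawn, from left to right, this step is a 1,3-dipolar cycloaddition of an azide to an alkyne.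

At the saddle point of this step the reacting atoms form a ring of five atoms. That saddle point and the minima on both sides were optimised at B3LYP-D3(BJ)/def2-SVP in the gas phase, and every other level here is a single point on those geometries. How high is the barrier at the geometry's own level? What does each other level give for this saddle point and for the two ends of the step? How far does each of those barriers stand from the first one?

Here the level is B3LYP-D3(BJ)/def2-SVP in the gas phase, energies are told in electronic energy and a barrier is measured from the separated molecules, save where something else is named. The geometry's own level places the saddle point at a 15.8 kcal/mol barrier in electronic energy above the separated molecules at B3LYP-D3(BJ)/def2-SVP in the gas phase. The first single point yields a 22.8 kcal/mol barrier in electronic energy above the separated molecules at B3LYP/def2-SVP//B3LYP-D3(BJ)/def2-SVP in the gas phase. A second one, with a new basis set, comes out at a 19.9 kcal/mol barrier in electronic energy above the separated molecules at B3LYP-D3(BJ)/def2-TZVP//B3LYP-D3(BJ)/def2-SVP in the gas phase. Turning to another functional and basis set, the calculation arrives at a 21.3 kcal/mol barrier in electronic energy above the separated molecules at M06-2X/6-311+G(d,p)//B3LYP-D3(BJ)/def2-SVP in the gas phase. The last single point gives a 21.3 kcal/mol barrier in electronic energy above the separated molecules at ωB97M-V/def2-TZVP//B3LYP-D3(BJ)/def2-SVP in the gas phase.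

Now the two ends of the step. The geometry's own level assigns a reaction energy of -73.4 kcal/mol in electronic energy between the separate, relaxed molecules of the two sides at B3LYP-D3(BJ)/def2-SVP in the gas phase. The first single point yields a reaction energy of -65.7 kcal/mol in electronic energy between the separate, relaxed molecules of the two sides at B3LYP/def2-SVP//B3LYP-D3(BJ)/def2-SVP in the gas phase. The second has a reaction energy of -65.5 kcal/mol in electronic energy between the separate, relaxed molecules of the two sides at B3LYP-D3(BJ)/def2-TZVP//B3LYP-D3(BJ)/def2-SVP in the gas phase. The third comes to a reaction energy of -73.5 kcal/mol in electronic energy between the separate, relaxed molecules of the two sides at M06-2X/6-311+G(d,p)//B3LYP-D3(BJ)/def2-SVP in the gas phase. The last stands at a reaction energy of -74.4 kcal/mol in electronic energy between the separate, relaxed molecules of the two sides at ωB97M-V/def2-TZVP//B3LYP-D3(BJ)/def2-SVP in the gas phase.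

What remains is the distance of each barrier from the geometry's own level, taken in the same order. For the first single point, in electronic energy in the gas phase, the change from B3LYP-D3(BJ)/def2-SVP to B3LYP/def2-SVP//B3LYP-D3(BJ)/def2-SVP raises the barrier, counted from the separated molecules, by 7.0 kcal/mol. For the second, in electronic energy in the gas phase, the change from B3LYP-D3(BJ)/def2-SVP to B3LYP-D3(BJ)/def2-TZVP//B3LYP-D3(BJ)/def2-SVP raises the barrier, counted from the separated molecules, by 4.1 kcal/mol. The third single point stands as follows: in electronic energy in the gas phase, the change from B3LYP-D3(BJ)/def2-SVP to M06-2X/6-311+G(d,p)//B3LYP-D3(BJ)/def2-SVP raises the barrier, counted from the separated molecules, by 5.5 kcal/mol. Finally, in electronic energy in the gas phase, the change from B3LYP-D3(BJ)/def2-SVP to ωB97M-V/def2-TZVP//B3LYP-D3(BJ)/def2-SVP raises the barrier, counted from the separated molecules, by 5.5 kcal/mol.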